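`C/[C:3](C1OCCO1)=[S+:4]\[O-:5].FC(F)(F)[CH:8]=[CH2:6]`

On the left, C3 carries a methyl group and a dioxolane ring, joined through the ring's acetal carbon; on the alkene, C8 carries a trifluoromethyl group and C6 is a plain methylene end: `C/[C:3](C1OCCO1)=[S+:4]\[O-:5].FC(F)(F)[CH:8]=[CH2:6]>>C[C@@:3]1(C2OCCO2)[S:4][O:5][C@H:8](C(F)(F)F)[CH2:6]1`. As drawn, from left to right, this step is a 1,3-dipolar cycloaddition of a sulfine (a thiocarbonyl oxide) to an alkene.

The sulfine is a chain of three atoms: C3, S4 and O5. C3 is double-bonded to S4, which bears a formal positive charge, and O5 bears a formal negative charge. C3 holds no hydrogen: besides S4, its partners are the methyl carbon and the acetal carbon. The dioxolane ring has five atoms: two oxygens, two methylene carbons and the acetal carbon, which also bears one hydrogen. None of the bonds of this ring changes.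

The alkene has two carbons, C6 and C8, joined by a double bond. C6 holds two hydrogens. C8 holds one hydrogen and the trifluoromethyl group, whose carbon bears three fluorines.

Two bonds form in this step. C3-C6 forms, joining the sulfine's carbon to the methylene end. O5-C8 forms, joining the sulfine's oxygen to the carbon with the trifluoromethyl group. C3-S4 drops to a single bond, and C6-C8 drops to a single bond.

What is new in the product is a neutral ring of five atoms, running C3, S4, O5, C8, C6. C3 now bears the methyl group, the dioxolane ring, S4 and C6. C8 now bears the trifluoromethyl group, one hydrogen, O5 and C6. Both carbons are drawn as stereocentres with a set configuration.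

Both barriers are electronic energies in the gas phase, counted from the separated molecules, on geometries from B3LYP-D3(BJ)/def2-SVP. At B3LYP-D3(BJ)/def2-SVP this step's barrier is 11.6 kcal/mol, at B3LYP-D3(BJ)/def2-TZVP 21.4 kcal/mol: a move by +9.8 kcal/mol. Among the 423 steps of its class computed alike the median move is +9.3 kcal/mol; between +7.8 kcal/mol and +11.0 kcal/mol lie eight of ten: this step lies inside that span. Add the class's median to a barrier at B3LYP-D3(BJ)/def2-SVP: in eight of ten or more of these steps the sum lay within 1.7 kcal/mol of the barrier at B3LYP-D3(BJ)/def2-TZVP; on a next step of the class allow for as much. For this step the sum is 20.9 kcal/mol and the barrier at B3LYP-D3(BJ)/def2-TZVP 21.4 kcal/mol: 0.5 kcal/mol apart, within the allowance.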